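Which bonds change in `C[N:1]=[CH2:9].C=[CH:2][NH:6]N>>C=[CH:2][N:1](C)[CH2:9][NH:6]N`, and what barrier comes with that step?

The step has to make C9-N6 and N1-C2 and has to break N6-C2, and C9-N1 drops to a single bond. By its class are meant the steps of two public data sets, computed anew, that share its pattern of bonds formed, broken and changed in order between the same elements.

Take the two molecules in turn. The first is an imine. N1 carries a methyl group and is joined by a double bond to C9, and C9 is a methylene end with two hydrogens and no other substituent. The second molecule is vinylhydrazine. C2 is the inner carbon of its vinyl group: it bears one hydrogen, is double-bonded to the terminal methylene carbon, and is singly bonded to N6. N6 bears one hydrogen and is joined to a terminal amino nitrogen, which carries two hydrogens. Neither molecule has a ring or a formal charge.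

In the second molecule N6-C2 joins the vinyl group to the hydrazine part, and that bond is lost. The vinyl group keeps its carbon-carbon double bond, and C2 keeps its hydrogen. N6 keeps its hydrogen and its nitrogen-nitrogen bond. The methyl group on N1 and the amino nitrogen on N6 take no part in any bond change, and no hydrogen moves from one atom to another. Across the step the vinyl group changes nitrogen: it leaves N6 and arrives at N1. At the saddle point, C9, N1, C2 and N6 form a ring of four atoms.

Two molecules become one open chain, with C9-N6 and N1-C2 as its new bonds. N1 now bears the vinyl group, the methyl group and C9, each by a single bond, and C9 is a methylene group between N1 and N6.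

Gas phase, electronic energies, barriers from the separated molecules; the geometries come from B3LYP-D3(BJ)/def2-SVP. -0.3 kcal/mol: by so much this step's barrier moves from M06-2X/def2-TZVP, 51.4 kcal/mol, to ωB97M-V/def2-TZVP, 51.1 kcal/mol. Its class, 106 steps computed alike, has a median of -0.8 kcal/mol for that change, with eight of ten from -1.7 kcal/mol to 0.0 kcal/mol: this step lies inside that span. The barrier at M06-2X/def2-TZVP with the class's median added came within 0.9 kcal/mol of the barrier at ωB97M-V/def2-TZVP in eight of ten or more of these steps: allow for as much on a next step of the class. On this step itself 51.4 kcal/mol with the median added gives 50.6 kcal/mol, 0.5 kcal/mol from the 51.1 kcal/mol at ωB97M-V/def2-TZVP: within that allowance; with nothing added the two barriers lie 0.3 kcal/mol apart; this step is one of the 106 steps counted.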